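In `Clc1ccc([C@@H:2]([O:7][CH:6]=[CH2:9])[CH:1]=[CH2:8])cc1`, C2 is the one branch point of the reacting chain, and it carries the molecule's only substituent: a phenyl ring with a chlorine atom para to the point of attachment. C2 also bears one hydrogen, the ether oxygen O7 and the alkene carbon C1. The drawing specifies its configuration, so C2 is a stereocentre. On one side of C2 stands a terminal alkene, with C1 doubly bonded to the methylene end C8. On the other side, O7 links C2 to a second terminal alkene, with C6 doubly bonded to the methylene end C9. C1 and C6 each hold one hydrogen, and neither methylene end carries a substituent. Read from end to end, C8, C1, C2, O7, C6 and C9 make an open chain of six atoms with a double bond at each terminus.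

In this step, the new bond C9-C8 forms between the two methylene ends, and the O7-C2 bond breaks. The reacting atoms form a ring of six atoms at the transition state. C6-O7 rises to a double bond and C2-C1 rises to a double bond, while C9-C6 drops to a single bond and C1-C8 drops to a single bond.

The product, `Clc1ccc(/[CH:2]=[CH:1]/[CH2:8][CH2:9][CH:6]=[O:7])cc1`, is an open-chain aldehyde. O7 is its carbonyl oxygen, and C6 is the aldehyde carbon, which keeps its hydrogen. C9 and C8 are two adjacent methylene groups that connect C6 to C1. The chlorine-bearing phenyl ring stays on C2, which is now an alkene carbon, so the stereocentre of the reactant is gone. The ring and the chain stand trans across the new alkene.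

As drawn, this reaction is a Claisen-type [3,3]-sigmatropic rearrangement of an allyl vinyl or allyl aryl ether, sulfide or amine; a card of that class is counted over 42 such reactions that we have computed ourselves, each with a path that joins its two ends; all of them are computed here along the path that passes through a boat-shaped saddle point and forms the new stereogenic double bond in the (E) form, and start from a 4-substituted allyl vinyl ether. At ωB97M-V/def2-TZVP//B3LYP-D3(BJ)/def2-SVP in the gas phase, all energies are electronic; a barrier counts from the minimum at the reactant end of the path. Eight of ten barriers of the card lie between 32.3 kcal/mol and 36.5 kcal/mol; the median is 34.6 kcal/mol. How far such an estimate carries, the members show: left out in turn and given the median of the others, they are missed by 1.3 kcal/mol on the mean; for 76% of them the estimate lies within two kcal/mol. This reaction's own estimate, made without it, is 34.6 kcal/mol. The barrier from the calculation itself is 34.3 kcal/mol. This barrier lies inside the span in which eight of ten of the card's barriers lie. At 0.3 kcal/mol too high, the estimate's miss is smaller than the card's mean error of 1.3 kcal/mol. At the saddle point, C9-C8 measures 2.45 Å to 2.62 Å in eight of ten of the card's reactions, 2.55 Å by the card's estimate and 2.62 Å in the calculation; O7-C2 measures 2.00 Å to 2.08 Å in eight of ten of the card's reactions, 2.02 Å by the card's estimate and 2.02 Å in the calculation. By how far its bonds have changed, this is a central transition state.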